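`[CH2:2]=[N+:1]=[N-:3].CCOC(=O)C[C:6]#[CH:8]>>CCOC(=O)C[C:6]1=[CH:8][CH2:2][N:1]=[N:3]1`

`[CH2:2]=[N+:1]=[N-:3].Clc1ccccc1C[C:6]#[CH:8]>>Clc1ccccc1C[C:6]1=[CH:8][CH2:2][N:1]=[N:3]1`

Taken from left to right as drawn, the one reaction is a 1,3-dipolar cycloaddition of a diazo compound to an alkyne and so is the other.

One group changes from member to member: the ethoxycarbonyl member has an ethoxycarbonyl group where the 2-chlorophenyl member has a 2-chlorophenyl group. Each left-hand side holds two molecules. One is the diazo compound, with its methylene carbon C2 double-bonded to N1, N1 double-bonded to N3, a formal plus on N1 and a formal minus on N3. The other is an alkyne: C8 carries a hydrogen, C6 carries the methylene carbon that bears the varied group. Each right-hand side holds one molecule, a five-membered ring of C6, C8, C2, N1 and N3 with no formal charges. The bond changes are the same in both reactions. Two bonds form, C2-C8 and N3-C6. C2-N1 is drawn double on the left-hand side and single on the right-hand side. C8-C6 is drawn triple on the left-hand side and double on the right-hand side. No bond is gone outright. In the ethoxycarbonyl member the carbonyl carbon is attached to the methylene carbon; in the 2-chlorophenyl member a ring carbon is, with the chlorine on the neighbouring ring position. On both sides of each reaction, that one methylene carbon stands between the group and C6.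

A reaction energy is, for both members, the difference between the separate, relaxed molecules of the two sides, left-hand side subtracted from right-hand side; in the solvent model no structure is relaxed again: reactants and products stand as optimised in the gas phase; which member has the lower, that is the more negative, reaction energy is said only for differences above 1.0 kcal/mol; the reaction energies compared are electronic ones, from the single level B3LYP-D3(BJ)/def2-SVP.

In the gas phase the ethoxycarbonyl member shows a reaction energy of -57.8 kcal/mol, the 2-chlorophenyl member one of -56.4 kcal/mol; the two differ by 1.4 kcal/mol, with the ethoxycarbonyl member the lower.

For the reaction energy in a conductor-like polarizable continuum model of acetonitrile the calculation returns -57.1 kcal/mol for the ethoxycarbonyl member and -57.8 kcal/mol for the 2-chlorophenyl member; with a difference of 0.7 kcal/mol no lower member is named.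

The 2-chlorophenyl member's reaction energy less the ethoxycarbonyl member's equals the energy of an exchange on paper, in which the 2-chlorophenyl member's reaction runs forwards and the ethoxycarbonyl member's backwards.

The step from the gas phase to the conductor-like model of acetonitrile changes the reaction energy of the ethoxycarbonyl member by +0.7 kcal/mol and that of the 2-chlorophenyl member by -1.4 kcal/mol; with its sign, the difference is +1.4 kcal/mol before and -0.7 kcal/mol after the change, 2.1 kcal/mol apart.

Within the class (329 counted pairs from 315 reactions), this change of medium shifts a reaction energy by 1.0 kcal/mol and the difference within a pair by 0.6 kcal/mol, median sizes; in eight pairs out of ten the difference changes by at most 1.6 kcal/mol; for the 261 pairs that can be ranked in the gas phase, the ranking in the conductor-like model of acetonitrile is the same in 227, reversed in none and too close to call in 34; this pair was itself counted.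

For one more pair from the class, the difference in the gas phase serves as the estimate in the conductor-like model of acetonitrile, to within 1.6 kcal/mol eight times out of ten; in 227 of the 261 ranked pairs the lower member stays the same; one reaction energy alone shifts by 1.0 kcal/mol in the median, more than the 0.6 kcal/mol of a difference but short of double; the accuracy of the continuum model is not what these counts test.

For this pair the rule is off by 2.1 kcal/mol, a miss outside the 1.6 kcal/mol that covers eight pairs in ten; in the gas phase the lower reaction energy belongs to the ethoxycarbonyl member; in the conductor-like model of acetonitrile the call is too close.

How often such an estimate holds was counted on some computed cases of the class; for further cases it may hold less often.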